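In `CC(=O)[C:5]#[N+:3][S-:7].CN(C)C(=O)[C:8]#[N:9]>>CC(=O)[c:5]1[n:3][s:7][c:8](C(=O)N(C)C)[n:9]1`, an acetyl group sits on C5 and a dimethylamide group sits on C8. C5 is triply bonded to N3, which carries the formal positive charge, and S7, bonded to N3, carries the formal negative charge. C8 is triply bonded to N9.

As drawn, from left to right, this step is a 1,3-dipolar cycloaddition of a nitrile sulfide to a nitrile.

Partner A is `CC(=O)[C:5]#[N+:3][S-:7]`, which bears N3, C5 and S7, and partner B is `CN(C)C(=O)[C:8]#[N:9]`, which bears C8 and N9. The product is a five-membered ring. The new bonds are C5-N9 and S7-C8, and no bond breaks as drawn. Several questions are open from the drawing alone. How far apart are the reacting atoms at the transition state, and how far have the new bonds come there? Which partner gives electrons to the other? What does it cost to bend each partner into shape, and how high is the barrier?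

Bond orders are Wiberg bond orders in the IAO basis and charges are IAO charges, at B3LYP-D3(BJ)/def2-SVP. The optimised saddle point has a single imaginary frequency of 224i cm-1 and 2.31 Å for C5-N9 and 2.45 Å for S7-C8 at the transition state. The finished ring has a C5-N9 distance of 1.37 Å at the product end of the path and an S7-C8 distance of 1.75 Å. In terms of bonding, C5-N9 has covered 15% of the way to its product bond order at the transition state, and S7-C8 has covered 25% of the way to its product bond order. The two bonds drawn triple in the reactants have a bond order of 2.23 for C5-N3 and a bond order of 2.58 for N9-C8. Overall, the two forming bonds have made 20% of their change in bond order on average. The path runs in one stage, and the transition state is early.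

Now the direction of electron flow. On the orbital side, the gap from the HOMO of partner A to the LUMO of partner B at B3LYP-D3(BJ)/def2-SVP, 5.1 eV, is larger than the gap from the HOMO of partner B to the LUMO of partner A at B3LYP-D3(BJ)/def2-SVP, 4.8 eV. As for the charge itself, partner A has given up 0.17 e of charge at the transition state, and partner B has taken up 0.17 e of charge at the transition state.

The remaining questions concern energies. The level is ωB97X-D/def2-SVP//B3LYP-D3(BJ)/def2-SVP in the gas phase and the energies are given in electronic energy with zero-point energy, unless something else is named; a barrier is counted from the separated molecules. On the cost of bending the two molecules, the electronic distortion energy of partner B at B3LYP-D3(BJ)/def2-SVP in the gas phase, 8.4 kcal/mol, is smaller than that of partner A, 11.9 kcal/mol. Set beside those costs is an electronic interaction energy of -18.7 kcal/mol between the two distorted partners at the transition state at B3LYP-D3(BJ)/def2-SVP in the gas phase.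

How high is the step? The calculation finds a barrier in electronic energy with zero-point energy above the separated molecules at ωB97X-D/def2-SVP//B3LYP-D3(BJ)/def2-SVP in the gas phase that comes to 6.1 kcal/mol. Where does it end? The ring closes with a -60.0 kcal/mol reaction energy in electronic energy with zero-point energy between the separate, relaxed molecules of the two sides at ωB97X-D/def2-SVP//B3LYP-D3(BJ)/def2-SVP in the gas phase.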